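The hydrogen member: `C1C[C@H:9]2[N:1]=[N:7][C@@H:5]1[CH:4]=[N:2]2>>C1C[CH:9]=[N:2][CH:4]=[CH:5]1.[N:7]#[N:1]`

The methoxymethyl member: `COC[C@@H]1C[C@H:5]2[CH:4]=[N:2][C@@H:9]1[N:1]=[N:7]2>>COC[C@@H]1C[CH:5]=[CH:4][N:2]=[CH:9]1.[N:7]#[N:1]`

Read from left to right, both reactions drawn here are of one class: each is a retro-Diels-Alder loss of dinitrogen from the bridged adduct of an azine and an alkene or allene.

The single change between the two drawings is one substituent: the methoxymethyl member carries a methoxymethyl group on a ring carbon where the hydrogen member has a hydrogen. Each reactant is a bridged bicycle with two carbon bridgeheads and three two-atom bridges. The bridgeheads are C5 and C9. One bridge is the nitrogen pair N1 and N7, joined by a double bond, with N1 on C9 and N7 on C5. A second bridge is C4 and N2, also joined by a double bond, with C4 on C5 and N2 on C9. The third bridge is two saturated carbons. In both reactions, C5-N7 and N1-C9 break, and no bond forms between atoms that were apart. N7-N1 rises to a triple bond, C5-C4 and C9-N2 each rise to a double bond, and N2-C4 drops to a single bond. The methoxymethyl group stands on the saturated carbon bonded to C9: it is on no labelled atom, but next to C9, one end of the breaking N1-C9. The products are dinitrogen, from N1 and N7, and a dihydropyridine, which keeps the methoxymethyl group in that member.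

Both kinds of energy are computed on one set of geometries, optimised at B3LYP-D3(BJ)/def2-SVP, with the harmonic frequencies from there; gaps of 1.0 kcal/mol or less are left uncalled; either member's barrier starts from the reactant at its lowest located minimum; the numbers compared are barriers at B3LYP-D3(BJ)/def2-SVP in the gas phase; 298.15 K and 1 atm, ideal gas, are the conditions of the free energies.

The hydrogen member's barrier stands at 7.7 kcal/mol and the methoxymethyl member's at 9.1 kcal/mol in electronic energy: the two lie 1.4 kcal/mol apart, and the hydrogen member has the lower barrier.

In free energy one finds a barrier of 5.5 kcal/mol for the hydrogen member and of 7.0 kcal/mol for the methoxymethyl member; the gap is 1.5 kcal/mol, and the lower barrier is the hydrogen member's.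

Going from electronic energy to free energy, the barrier of the hydrogen member moves by -2.2 kcal/mol, that of the methoxymethyl member by -2.1 kcal/mol; with its sign, as the methoxymethyl member's barrier less the hydrogen member's, the gap reads +1.4 kcal/mol and then +1.5 kcal/mol: a move of 0.1 kcal/mol.

Taking the counted pairs of the class together, 416 pairs of 385 reactions, a barrier's move has a median size of 2.2 kcal/mol, a gap's move one of 0.1 kcal/mol, and eight of ten gaps move by no more than 0.3 kcal/mol; of the 71 pairs whose gap is called in electronic energy, the order in free energy is the same in 44, the reverse in none and too close to call in 27; this pair is among those counted.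

Should a further pair of this class come up, the gap in free energy is usually found within 0.3 kcal/mol of the gap in electronic energy; a barrier by itself moves by 2.2 kcal/mol in the median, at least twice as far as a gap (0.1 kcal/mol); how true the harmonic treatment is lies outside these numbers.

With 0.1 kcal/mol, the move of this pair's gap lies within the allowance of 0.3 kcal/mol; the order of the two holds, with the hydrogen member the lower in electronic energy as in free energy.

How often such an estimate holds was counted on some computed cases of the class; for further cases it may hold less often.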